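How high is the barrier when an aryl ring crosses from boron to palladium in this coupling step? Here is the step: `[Pd+:4](<-[OH:2][B-:1]([c:6]1ccc(F)cc1)(O)O)([c:5]1cc(Nc2nc(nc3c2nc[nH]3)N)ccc1F)<-[P:3](c1ccccc1)(c1ccccc1)c1ccccc1>>[Pd:4](<-[OH:2][B:1](O)O)([c:5]1cc(Nc2nc(nc3c2nc[nH]3)N)ccc1F)(<-[P:3](c1ccccc1)(c1ccccc1)c1ccccc1)[c:6]1ccc(F)cc1`.

The step is a transmetalation from a bound boronate. At the start, Pd4 holds O2 of the boron group and the fluorinated aryl ring through C5, a ring that also carries an aminopurine on a nitrogen link. Pd4 carries triphenylphosphine through P3. B1 carries O2, two further hydroxyl groups and the fluorophenyl ring through C6. The drawing leaves it out, but C6 bridges B1 and Pd4 from the start. C6 leaves B1 for Pd4. In the end structure, B1 carries its three oxygens alone, with O2 still on Pd4 beside both aryl rings. This is one step of the cycle, from a complex taken as already formed. The forecast below came first, from the drawing alone. The source of both energies and geometries is OrbMol v2, a neural network potential.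

The forecaster read the start as a cationic palladium centre with its four sites filled, the ipso carbon leaning into the site opposite the phosphine, and the ring through palladium, oxygen, boron and carbon already closed, so much of the cost of organising the atoms had been paid. What remained, the forecaster reasoned, was the aryl ring tilting upright while its carbon slid from boron onto palladium. The bond from anionic, tetrahedral boron to that carbon looked long and electron-rich, ready to hand its pair to the electrophilic metal, which pointed to a small to moderate barrier, kept from vanishing by the strain of the small ring and the need to turn the aryl. Having the carbon arrive opposite the phosphine instead of opposite the other aryl seemed a further help, as the other aryl then pressed only on the oxygen. The product looked strongly favoured, as the charge separation between cationic palladium and anionic boron collapsed in the gas phase, a true metal-aryl sigma bond formed and neutral trigonal boric acid stayed on as a weak oxygen donor, though the two aryls sitting side by side and the weak oxygen contact opposite the aryl took something back. The forecaster placed the saddle fairly early to midway, with the palladium-carbon contact already near its final length and the boron-carbon bond stretched only moderately.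

Now the calculation. The scale is gas-phase electronic energy, from the starting minimum, except where stated. The step needs a climb of 10.9 kcal/mol in electronic energy to the saddle point. The path began from one initial conformer. The guess for the barrier in electronic energy, 10.0 kcal/mol, came out 0.9 kcal/mol too low. The potential was built to copy ωB97M-V/def2-TZVPD. Thermal terms give 10.3 kcal/mol as the free energy of activation at 298 K (low modes treated after Grimme). The end lies 8.3 kcal/mol below the start in electronic energy. In free energy at 298 K the end lies at -8.7 kcal/mol against the start. The same profile gives 19.2 kcal/mol in electronic energy for the reverse step. On end minus start in electronic energy the forecaster offered -20.0 kcal/mol, which is 11.7 kcal/mol too low.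

Now the geometry of the crossing. Around Pd4, C6 faces P3 and O2 faces C5 at the saddle point. Before the step Pd4-O2 is 2.12 Å, at the transition state 2.15 Å. The angle Pd4-C6-B1 is 84° before the step and 77° at the transition state. B1-O2 reads 1.48 Å at the saddle point, against 1.56 Å before the step and 1.40 Å after the step. Before the step the total of the angles between the oxygens at B1 is 329°, at the transition state 344°, after the step 360°. Pd4-C6 comes to 2.13 Å at the transition state, against 2.32 Å before the step and 2.03 Å after the step. The guess of 2.17 Å for the forming bond at the saddle point proved 0.04 Å too long. C6-B1 is 1.65 Å before the step and 2.01 Å in the transition state. On the breaking bond at the transition state the forecaster offered 1.90 Å, which is 0.11 Å too short.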